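Which bonds have to be made and broken in `C/[N+:4]([CH2-:5])=[CH:7]/C#N.CC[C:6]#[CH:9]>>CC[C:6]1=[CH:9][C@H:7](C#N)[N:4](C)[CH2:5]1`?

The step drawn here, read from left to right, is a 1,3-dipolar cycloaddition of an azomethine ylide to an alkyne.

Two bonds form, C7-C9 and C5-C6, and no bond breaks. Each new bond joins an end of one molecule to an end of the other.

What does the ylide bring to the step? It is an open chain of three atoms: C5, N4 and C7. C5 is a methylene end with a formal negative charge. N4 bears the formal positive charge and a methyl group, and it has a double bond to C7. C7 bears one hydrogen and the cyano group.

What does the alkyne bring? It is a terminal alkyne, with a triple bond C9-C6. C9 is the terminal carbon and bears one hydrogen, and C6 bears the ethyl group.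

What is new in the product? A five-membered ring of N4, C5, C6, C9 and C7, and no formal charge. C9-C6 is drawn there as a double bond, N4 as a neutral nitrogen with three single bonds, and C7 as a stereocentre.

In this class two molecules meet at the saddle point; its barriers here are measured from the separated molecules, at B3LYP-D3(BJ)/def2-SVP, gas phase, on that level's own geometries and harmonic frequencies.

Zero-point energy is what a molecule's vibrations keep at absolute zero; a barrier takes in its change from starting point to saddle point.

For this step the calculation gives 2.5 kcal/mol in electronic energy and 3.7 kcal/mol with zero-point energy: its correction is +1.2 kcal/mol.

In the 56 steps counted for this class the median correction is +1.2 kcal/mol, four in five from +0.9 kcal/mol to +1.5 kcal/mol; this step's correction lies inside that range.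

With 1.2 kcal/mol added, the electronic barrier met the barrier with zero-point energy within 0.3 kcal/mol in at least four of five counted steps; the same serves for a further step of the class.

Here: 3.7 kcal/mol by the sum, 3.7 kcal/mol by the calculation: 0.0 kcal/mol apart, inside the margin.

How often such an estimate holds was counted on some computed cases of the class; for further cases it may hold less often.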